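The first thought on seeing the structures would be which partner gives electrons and which takes them. The step in question is `C(S(=O)(=O)/[CH:1]=[CH:4]/c1c(c(c(cc1)OC)OC)OC)c1cc(c(cc1)OC)N.[CH:8]1C[CH:3]=[CH:5][CH:9]=1>>Nc1c(ccc(CS(=O)(=O)[C@H:1]2[C@@H:4]([C@@H:3]3C[C@H:8]2[CH:9]=[CH:5]3)c2c(c(OC)c(OC)cc2)OC)c1)OC`. The drawing shows a Diels-Alder reaction. C1 carries the sulfonyl group and C4 carries the trimethoxyphenyl ring. C4-C3 and C1-C8 form, C1-C4, C3-C5 and C9-C8 drop to single bonds, and C5-C9 becomes a double bond.

The forecaster judged the cyclopentadiene to be the electron-rich diene and the substrate to be the dienophile. The forecaster reasoned that the sulfonyl group would lower the acceptor orbital of the alkene and would polarise it toward C4 as the more electrophilic end. That polarisation should make C4-C3 shorter than C1-C8 at the saddle point. Two effects were thought to limit the imbalance. A sulfonyl group should be a weaker conjugating acceptor than a nitro or carbonyl group. The electron-rich trimethoxyphenyl ring should donate into the alkene and should partly offset the polarisation. The forecaster concluded that C4-C3 would be the shorter distance and C1-C8 the longer one, by a moderate margin.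

For the barrier, the forecaster reasoned from what an unactivated alkene would need with the cyclopentadiene. The sulfonyl group should remove part of that barrier. The aryl group should raise it again because the dienophile would lose styrene-type conjugation and the donor ring would reduce its electrophilicity. Substitution at both alkene carbons should raise it further. Against this the forecaster argued that the large polarisable substrate would gain dispersion attraction from the diene at the transition state. The balance of these effects would give the forecaster's figure for the barrier.

Now for the calculated structures and energies. Both geometries and energies rest on OrbMol v2 (a neural network potential). The potential imitates ωB97M-V/def2-TZVPD. A small network taught on like steps at the potential's target DFT level corrected geometries and energies alike. Counting starts at the separated molecules, with gas-phase electronic energy.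

The calculated geometry shows C4-C3 measuring 2.20 Å in the transition structure. The guess of 2.15 Å for C4-C3 is 0.05 Å shorter than the calculated value. The other new bond appears with a C1-C8 distance of 2.22 Å in the transition state. The guess of 2.31 Å for C1-C8 is 0.09 Å longer than the calculated value. Set side by side, C4-C3 at the saddle, 2.20 Å, and C1-C8, 2.22 Å, are about the same. The same two bonds in the product show C4-C3 at 1.57 Å at the path's end and C1-C8 measuring 1.56 Å at the product end of the path.

Bond orders give a second view of the saddle point. GFN2-xTB yielded the Wiberg bond orders and the charges. The two new bonds carry a C4-C3 bond order of 0.31 at the saddle point and a C1-C8 bond order of 0.31. The alkene bond of the substrate shows a C1-C4 bond order of 1.47. The ring of the cyclopentadiene shows a C3-C5 bond order of 1.48, a C5-C9 bond order of 1.39 and a C9-C8 bond order of 1.47.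

The energies come last. The step as a whole carries an energy of reaction of -32.3 kcal/mol between the separated, relaxed molecules of the two sides. For the climb to the saddle point, the calculation gives an activation barrier of 8.8 kcal/mol. The blind forecast of 14.0 kcal/mol for the barrier lies 5.2 kcal/mol over the calculated value. The barrier is that of one starting conformer. The sulfonyl group on the alkene lies under the diene (endo), and the other approach is not told here.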